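Start with the ring of five atoms, and trust nothing but the drawing for now: `C1CC1[C:6]#[N+:2][O-:9].N#C[C:7]#[C:3]C#N>>N#C[c:7]1[c:6](C2CC2)[n:2][o:9][c:3]1C#N`. As drawn, from left to right, this step is a 1,3-dipolar cycloaddition of a nitrile oxide to an alkyne.

Three atoms of that ring come from the left-hand molecule: C6, which carries the cyclopropyl group and is triply bonded to N2, then N2 with its formal positive charge, and O9, singly bonded to N2 and formally negative. The other two come from the second molecule, where C7 and C3 are joined by a triple bond and each bears a cyano group. Read the ring round in the product and the sequence runs C6, N2, O9, C3, C7, closing back on C6. Two bonds form: C6-C7 and O9-C3. The old links stay in the ring: C6-N2 and C7-C3, each drawn as triple on the left, stand inside it on the right, and N2-O9 still joins nitrogen to oxygen. The cyclopropyl group stays on C6, and the cyano groups stay on C7 and C3.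

A drawing says what ends up joined to what, and there its testimony stops. For the rest the word goes to the calculation, and two conventions need fixing at the outset. Unless something else is named, an energy here is an electronic energy at B3LYP-D3(BJ)/def2-SVP in the gas phase and a barrier is counted from the complex of the two partners. By bond order is meant the Wiberg bond order in the IAO basis, by charge the IAO charge.

Put the two new bonds to the test on the climb: what lengths and bond orders do C6-C7 and O9-C3 carry there? 26% of the way along the stretch of the path in which the bonds change, the electronic energy at B3LYP-D3(BJ)/def2-SVP in the gas phase lies 12.5 kcal/mol above the complex of the two partners; C6-C7 measures 2.29 Å (bond order 0.21), O9-C3 measures 2.23 Å (0.20).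

Where exactly does the transition state lie? The transition state is reached at 30% of the stretch of the path in which the bonds change.

A sceptic asks for the yardstick: is that place early or late, and judged by what? Early or late is judged here by the bond orders: on average the two forming bonds have come 20% of their way at the transition state (early under 40%, late over 60%), which makes it early; the place on the way, in per cent of the stretch, is a second measure.

And how high does it stand, once a second level of theory is asked as well? The calculation gives a barrier that comes to 12.6 kcal/mol above the complex of the two partners, in electronic energy at B3LYP-D3(BJ)/def2-SVP in the gas phase. Beside it stands a barrier that comes to 13.4 kcal/mol above the complex of the two partners, in electronic energy at ωB97M-V/def2-TZVP//B3LYP-D3(BJ)/def2-SVP in the gas phase.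

The path has a single stage.

Now back to C6-C7 and O9-C3, past the barrier: what do they measure there, and what bond orders do they carry? 96% of the way along the stretch of the path in which the bonds change, the electronic energy at B3LYP-D3(BJ)/def2-SVP in the gas phase lies 50.2 kcal/mol below the complex of the two partners; C6-C7 measures 1.51 Å (bond order 1.11), O9-C3 measures 1.47 Å (1.03). The point at 96% of that stretch is not the path's end: its energy stands 19.1 kcal/mol above the minimum at the product end of the path. For the whole step the calculation gives a reaction energy of -69.3 kcal/mol between the minima at the two ends of the path, in electronic energy at B3LYP-D3(BJ)/def2-SVP in the gas phase. This step's reaction energy is better taken from ωB97M-V/def2-TZVP, which on the same geometries gives -79.1 kcal/mol.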